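`CC(=O)[N-:3]/[N+:6](C)=[N:4]/C.CO[C:7](C)=[CH2:2]>>CO[C@:7]1(C)[N:4](C)[N:6](C)[N:3](C(C)=O)[CH2:2]1`

`C/[N:4]=[N+:6](\C)[N-:3]C(=O)C(F)(F)F.CO[C:7](C)=[CH2:2]>>CO[C@@:7]1(C)[N:4](C)[N:6](C)[N:3](C(=O)C(F)(F)F)[CH2:2]1`

As drawn, from left to right, either reaction is a 1,3-dipolar cycloaddition of an azimine to an alkene.

The single change between the two structures lies in the acyl group on N3: the acetyl member has a methyl group on the carbonyl carbon, and the trifluoroacetyl member has a trifluoromethyl group in that place. The carbonyl carbon is bonded directly to N3, and N3 is an atom that gains a bond in the reaction. The three fluorines stand on the carbon next to that carbonyl carbon. Everything else in the two drawings is the same, apart from the configuration drawn at C7 in the products, which is arbitrary, as each reaction gives both enantiomers.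

The azimine is a chain of three nitrogens. N3 at one end has a formal negative charge, N6 in the middle has a formal positive charge and a methyl group, and N4 at the other end has a methyl group and a double bond to N6. The partner in both reactions is one alkene: C7 bears a methoxy group and a methyl group, and C2 is its methylene end.

Two bonds form, N4-C7 and N3-C2. No bond breaks outright: N4-N6 drops to a single bond, and C7-C2 drops to a single bond. The formal charges on N3 and N6 are gone in the products.

Each product is a saturated five-membered ring of three nitrogens and two carbons. The ring runs C7, N4, N6, N3, C2 and back to C7. C7 keeps its methoxy and methyl groups, N4 and N6 keep one methyl group each, and N3 keeps its acyl group.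

Electronic energy and the gas phase apply to every barrier here; either member's barrier starts from the separated molecules; the energies at both levels rest on the geometries optimised at B3LYP-D3(BJ)/def2-SVP; two barriers that lie 1.0 kcal/mol or less apart count as too close to call.

The barriers at B3LYP-D3(BJ)/def2-SVP are 9.7 kcal/mol for the acetyl member and 7.8 kcal/mol for the trifluoroacetyl member; between the two lies a gap of 1.9 kcal/mol, the trifluoroacetyl member being the lower.

The acetyl member's barrier stands at 18.3 kcal/mol and the trifluoroacetyl member's at 17.8 kcal/mol at ωB97M-V/def2-TZVP: 0.5 kcal/mol apart, and so too close to call.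

The acetyl member's barrier moves by +8.6 kcal/mol from B3LYP-D3(BJ)/def2-SVP to ωB97M-V/def2-TZVP, the trifluoroacetyl member's by +10.0 kcal/mol; the gap between the two, counted as the trifluoroacetyl member's barrier less the acetyl member's, changes from -1.9 kcal/mol to -0.5 kcal/mol, by 1.4 kcal/mol.

Among 189 counted pairs that 162 reactions of the class form, a barrier's move has a median size of 7.7 kcal/mol, a gap's move one of 0.8 kcal/mol, and eight of ten gaps move by no more than 1.4 kcal/mol; 117 of the pairs have a gap that is called at B3LYP-D3(BJ)/def2-SVP: at ωB97M-V/def2-TZVP the order is kept in 91 of these, turned round in none and too close to call in 26; this pair is among those counted.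

Where a further pair of the class comes in, carry the gap over from B3LYP-D3(BJ)/def2-SVP to ωB97M-V/def2-TZVP unchanged and allow 1.4 kcal/mol, which covers eight cases of ten; a single barrier is another matter: its median move, 7.7 kcal/mol, is at least twice the gap's, 0.8 kcal/mol; these numbers leave aside how near either level comes to the truth.

The gap of this pair moves by 1.4 kcal/mol, which lies within the 1.4 kcal/mol that covers eight cases of ten; the trifluoroacetyl member has the lower barrier at B3LYP-D3(BJ)/def2-SVP; at ωB97M-V/def2-TZVP the two are too close to call.

How often such an estimate holds was counted on some computed cases of the class; for further cases it may hold less often.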